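I read the bonds off `COc1c(cc(cc1)/C=C/C(c1cc(ccc1)-n1nnc([C:1](=[CH2:6])C)c1)=O)O.C[N:3](C)[CH2:4]>>c1([C:1](C)[CH2:6][CH2:4][N:3](C)C)nnn(-c2cccc(c2)C(/C=C/c2cc(c(OC)cc2)O)=O)c1`. C6-C4 forms. C6-C1 turns into a single bond. No drawn bond breaks. In the reactants the unpaired electron sits on C4 of the dimethylaminomethyl radical; in the product it sits on C1. The new chain runs from C1 over C6 and C4 to N3. The rest of the substrate is drawn the same on both sides.

The change drawn is an attack of a carbon radical at the methylene carbon of a vinyl arene.

So much for the drawing. What is open? What is the barrier? Which kind of energy do I quote it in? From where do I count it? Does the number change when I change either choice?

I need an energy now. My convention: the zero is the separated molecules, in gas-phase electronic energy, unless said otherwise. Both geometries and energies were obtained with a neural network potential named OrbMol v2. For this step the computation yields a barrier that comes to 2.4 kcal/mol in electronic energy above the separate molecules. I take that as my base and commit to it. The barrier comes from a single starting conformer.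

Next I change the kind of energy and go straight to free energy. Low modes need a word. The treatment after Grimme gives each vibration an entropy between that of a harmonic oscillator and that of a free rotor, closer to the rotor the softer the vibration, and leaves zero-point energy and enthalpy harmonic. The step then carries a barrier that comes to 16.0 kcal/mol in free energy (298 K, 1 atm, low modes treated after Grimme) above the isolated molecules. In free energy, the barrier counted from the separated molecules lies 13.6 kcal/mol higher than in electronic energy.

Now the second question: from where do I count? Two partners give two zeros. Counting from the partners' complex instead of the isolated molecules adds 2.4 kcal/mol to the electronic barrier. Electronic energy gives a barrier that comes to 4.8 kcal/mol in electronic energy above the complex of the two partners. Free energy gives a barrier that comes to 6.8 kcal/mol in free energy above the two partners' complex.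

Last, where does the step go? The step shows a reaction energy that comes to -22.8 kcal/mol in electronic energy from start to end of the path (the zero here is the complex, not the isolated molecules). The potential was built to copy ωB97M-V in def2-TZVPD. The energy of the separated reactants was raised by four tenths of a kcal/mol, a correction fitted to DFT on similar steps.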